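Two bonds are at stake in `COC[N+:8](=[CH2:9])[B-:5](F)(F)[CH2:7]/[CH:3]=[CH:4]/C>>COC[N:8]([CH2:9][C@H:4](C)[CH:3]=[CH2:7])[B:5](F)F`: C4-C9 has to be made and C7-B5 has to be broken. The step drawn here, read from left to right, is a transfer of the allyl group from boron to the imine carbon within the adduct of an allylborane with an imine, over a ring of six, giving an aminoborane. A name proves nothing, so the drawing comes next.

On the left, N8 carries the formal plus charge and a double bond to C9, while B5 carries the formal minus charge, two fluorines, N8 and C7. C7 is joined to C3, C3 is double-bonded to C4, and C4 bears the methyl group. Nothing on the left joins C4 to C9. On the right, C4 holds C3, C9 and the methyl group, C9 is singly bonded to N8, the double bond stands between C3 and C7, and B5 keeps N8 and its two fluorines, with no formal charge drawn on either atom. N8 carries the methoxymethyl group on both sides. Read across the arrow, C3-C7 rises to a double bond, C4-C3 drops to a single bond and N8-C9 drops to a single bond. The drawing shows ends only: it gives no height and no sequence.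

Every claim needs its terms, and a sceptic asks for them in advance. The level is B3LYP-D3(BJ)/def2-SVP in the gas phase, the energies are given in electronic energy and a barrier is counted from the minimum at the reactant end of the path, unless something else is named. The charges are IAO charges and the bond orders are of Wiberg's kind, in the IAO basis.

Take C4 and C9, the pair that must bond: how far apart do they stand on the way up, and what is left of C7-B5? In the calculation, at 26% of the stretch of the path in which the bonds change, the electronic energy at B3LYP-D3(BJ)/def2-SVP in the gas phase is 6.2 kcal/mol above the minimum at the reactant end of the path, with C4-C9 at 2.45 Å (bond order 0.15), C7-B5 at 1.71 Å (0.76).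

Where, then, does the transition state lie? The transition state lies at 48% of the stretch of the path in which the bonds change. At that saddle point the reacting atoms form a ring of six atoms, and the shape is a boat.

And how high is it? The calculation gives a barrier of 9.6 kcal/mol in electronic energy above the minimum at the reactant end of the path at B3LYP-D3(BJ)/def2-SVP in the gas phase. Set right beside it stands a barrier of 13.5 kcal/mol in electronic energy above the minimum at the reactant end of the path at ωB97M-V/def2-TZVP//B3LYP-D3(BJ)/def2-SVP in the gas phase.

Is this transition state early, central or late? At the transition state the two forming and breaking bonds stand, on average, at 40% of their change in bond order; under 40% counts as early and over 60% as late, so it is central; the per cent of the stretch measures something else, the place on the way.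

Do C4-C9 and C7-B5 change together, or does one wait for the other? Along the path C4-C9 and C7-B5 change together. Along the path the bonds change in one stage.

Where along the stretch does each of them reach the middle of its change? C4-C9 reaches half of its change at 52% of the stretch of the path in which the bonds change, and C7-B5 reaches half of its change at 55% of that stretch.

What then stands at C4-C9 and C7-B5 beyond the saddle point? On the computed path, at 74% of the stretch of the path in which the bonds change, the electronic energy at B3LYP-D3(BJ)/def2-SVP in the gas phase is 3.8 kcal/mol below the minimum at the reactant end of the path, with C4-C9 at 1.76 Å (bond order 0.83), C7-B5 at 2.21 Å (0.19).

The path goes on beyond the point at 74% of that stretch: the energy there is still 22.6 kcal/mol above the minimum at the product end of the path. The step comes with a reaction energy of -26.4 kcal/mol in electronic energy between the minima at the two ends of the path at B3LYP-D3(BJ)/def2-SVP in the gas phase.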